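We begin at the reactant end of the path, where every bond is still as drawn on the left of this arrow: `CC(C)[C:3]#[N+:2][O-:6].C[CH:8]=[O:1]>>CC(C)[C:3]1=[N:2][O:6][C@H:8](C)[O:1]1`. As drawn, from left to right, this step is a 1,3-dipolar cycloaddition of a nitrile oxide to a carbonyl group.

Let us read the two molecules slowly. In the nitrile oxide, C3 carries the isopropyl group and is triply bonded to N2. N2 has a formal positive charge and is bonded to O6, which has a formal negative charge. In the other molecule, C8 carries a methyl group and a hydrogen and is double-bonded to O1.

Now we look across the arrow. Two bonds form, C3-O1 and O6-C8, and each joins a carbon to an oxygen. A ring of five atoms closes: C3, N2, O6, C8 and O1. In the drawing, C3-N2 drops to a double bond and O1-C8 drops to a single bond. C3 now holds the isopropyl group, N2 and O1. C8 keeps its methyl group and its hydrogen, stands between the two ring oxygens, and is the one stereocentre of the drawn product. That product carries no formal charges.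

All of that comes from the drawing. For the energies and the bonds we need the calculation, and we fix our terms on the board: here the level is B3LYP-D3(BJ)/def2-SVP in the gas phase, energies are told in electronic energy and a barrier is measured from the complex of the two partners, save where something else is named. For the bonds, by bond order is meant the Wiberg bond order in the IAO basis.

Where on the path does the transition state lie? The transition state is reached at 44% of the stretch of the path in which the bonds change.

How high does it stand? The calculation finds a barrier that comes to 16.1 kcal/mol in electronic energy above the complex of the two partners at B3LYP-D3(BJ)/def2-SVP in the gas phase. Beside it we write a barrier that comes to 16.0 kcal/mol in electronic energy above the complex of the two partners at ωB97M-V/def2-TZVP//B3LYP-D3(BJ)/def2-SVP in the gas phase.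

How far have the two forming bonds come at the transition state? At the transition state the two forming bonds stand, on average, at 31% of their change in bond order; under 40% counts as early and over 60% as late, so it is early; the per cent of the stretch measures something else, the place on the way.

We also note on the board that along the path the bonds change in one stage.

Now we put our fingers on the atoms, on C3 and O1, and then on O6 and C8. Once 50% of the stretch of the path in which the bonds change lies behind, the electronic energy at B3LYP-D3(BJ)/def2-SVP in the gas phase has come to 15.5 kcal/mol above the complex of the two partners; C3-O1 measures 1.92 Å (bond order 0.38), O6-C8 measures 2.02 Å (0.40).

Next we move along the path and stay with the same four atoms, C3, O1, O6 and C8. Once 99% of that stretch lies behind, the energy has come to -22.9 kcal/mol; C3-O1 measures 1.41 Å (bond order 0.99), O6-C8 measures 1.51 Å (0.88).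

The path goes on beyond the point at 99% of that stretch: the energy there is still 4.4 kcal/mol above the minimum at the product end of the path. The calculation gives a reaction energy that comes to -27.3 kcal/mol in electronic energy between the minima at the two ends of the path at B3LYP-D3(BJ)/def2-SVP in the gas phase. On the same geometries the more reliable ωB97M-V/def2-TZVP gives this step a reaction energy of -35.8 kcal/mol.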